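Begin with what the forecaster could see: the structures, the bonds that change, the level, the medium and the question asked. What could it not see? It had no energy, no length, no charge and no orbital from the calculation. So put yourself in its seat and look at the drawing: `CC(=O)/[CH:5]=[N+:3](/C)[CH2-:2].NC(=O)[CH:8]=[CH2:1]>>CC(=O)[C@H:5]1[N:3](C)[CH2:2][CH2:1][C@@H:8]1C(N)=O`. As drawn, from left to right, this step is a 1,3-dipolar cycloaddition of an azomethine ylide to an alkene. Partner A is `[CH2-:2]/[N+:3](C)=[CH:5]\C(C)=O`, which bears C2, N3 and C5, and partner B is `[CH2:1]=[CH:8]C(N)=O`, which bears C1 and C8.

Read the labels with me. In partner A, N3 carries a methyl group and a formal positive charge. C2 is a methylene end with a formal negative charge, and C5 carries the acetyl group. In partner B, C1 is the terminal carbon of the double bond and C8 carries the carbamoyl group. The bonds C5-C8 and C2-C1 form. The product as drawn holds a five-membered ring.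

What can you reason from that alone? The forecaster reasoned that partner A would be polarized. It argued that C2 should bear the negative charge because conjugation with the acetyl group would tie up C5, a premise that is probably mistaken, since such conjugation draws the negative charge toward C5 and the acetyl oxygen. That premise made C2 the nucleophilic end in the forecaster's view. The forecaster thought that the amide group would withdraw electron density from the alkene and make C1 the electrophilic site. C2 should therefore pair with C1, with C2-C1 running ahead of C5-C8 at the transition state. The forecaster judged that partner A would be highly reactive and that its frontier orbital gap with partner B would be small. It also expected a strongly exothermic step because two sigma bonds would replace two pi bonds. Those features should place the transition state early, with both forming bonds still long and the ring far from closed. They should also keep the barrier low. The forecaster concluded with a figure for the barrier and a length for each forming bond, and it guessed C2-C1 to be the shorter of the two.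

Now you leave the forecast and open the calculation. The saddle point carries a single imaginary frequency of 303i cm-1. How long are the new bonds there? Take C2-C1 to begin with: the optimised structure has C2-C1 measuring 2.21 Å at the transition state. The forecast of 2.18 Å for C2-C1 proved 0.03 Å too short, which counts as a hit. Now the other one, where you find C5-C8 measuring 2.63 Å. The forecast of 2.50 Å for C5-C8 proved 0.13 Å too short, which counts as a hit. For comparison, the finished ring has C2-C1 measuring 1.54 Å at the product end of the path and C5-C8 measuring 1.60 Å.

How far have these bonds come? Here you turn to bond orders, and the charges are IAO charges and the bond orders are of Wiberg's kind, in the IAO basis, at B3LYP-D3(BJ)/def2-SVP. The saddle point has a C2-C1 bond order of 0.36 at the transition state and a C5-C8 bond order of 0.15. Inside the partners you read a C8-C1 bond order of 1.57 and a C2-N3 bond order of 1.35. As a share of the whole change, C2-C1 has made 33% of its change in bond order, and C5-C8 has made 14% of its change in bond order. The two forming bonds have made 24% of their change in bond order on average. The blind forecast that the transition state would be early holds: the transition state is early.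

And the sequence along the path? Along the path the bonds change in one stage, and along the path C2-C1 changes before C5-C8. What does the imaginary mode do? C2-C1 makes up 84% of the stretching of the two forming bonds in the imaginary mode, and C5-C8 makes up 16% of the stretching of the two forming bonds in the imaginary mode. Which way has charge moved by then? Partner A has given up 0.15 e of charge at the transition state, and partner B has taken up 0.15 e of charge at the transition state.

That leaves the energies. Here the level is ωB97M-V/def2-TZVP//B3LYP-D3(BJ)/def2-SVP in the gas phase, energies are told in electronic energy with zero-point energy and a barrier is measured from the complex of the two partners, save where something else is named. Each partner has to deform to reach the saddle point. The electronic distortion energy of partner A at B3LYP-D3(BJ)/def2-SVP in the gas phase, 8.7 kcal/mol, is larger than that of partner B, 5.4 kcal/mol. Against that cost stands an electronic interaction energy of -23.5 kcal/mol between the two distorted partners at the transition state at B3LYP-D3(BJ)/def2-SVP in the gas phase. For the step from end to end, the calculation arrives at a -39.9 kcal/mol reaction energy at ωB97M-V/def2-TZVP//B3LYP-D3(BJ)/def2-SVP in the gas phase, in electronic energy with zero-point energy, between the minima at the two ends of the path. So how high is the climb? The computed answer is a barrier of 6.5 kcal/mol at ωB97M-V/def2-TZVP//B3LYP-D3(BJ)/def2-SVP in the gas phase, in electronic energy with zero-point energy, above the complex of the two partners. The blind forecast of 10.0 kcal/mol for the barrier in electronic energy with zero-point energy above the complex of the two partners at ωB97M-V/def2-TZVP//B3LYP-D3(BJ)/def2-SVP in the gas phase proved 3.5 kcal/mol too high.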